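`[C@@H]1(OC(C)(C)O[C@@H:1]1[C:6]([NH:7][c:2]1sc2ccccc2[n:5]1)=[O:3])C(N1CCN(CC1)c1ncccc1)=[O:8]`

Both sides of this step carry the same bonds: the dioxolane ring with its methyl groups, the piperazine amide with its pyridine on one ring carbon, and on C1 the amide that ends in benzothiazole. Here is the molecule: `[C@@H]1(OC(C)(C)O[C@@H:1]1[C:6]([NH:7][c:2]1sc2ccccc2[n:5]1)=[O:3])C(N1CCN(CC1)c1ncccc1)=[O:8]` The moving part is C6-N7, joining the carbonyl carbon C6 to the nitrogen N7, which holds H7 and the ring carbon C2. What happens here is a turn around the bond from carbon to nitrogen of an N-aryl amide. Atom O3 sits on C6, and O8 sits on the carbonyl carbon of the piperazine amide. The neural network potential OrbMol v2 gave energies and structures.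

The forecaster had a note on the starting form, the drawing and the kind of step, and no number. It read C6-N7 as an amide bond whose barrier came from twisting the nitrogen lone pair out of conjugation with the carbonyl. It noted that N7 also donated into the benzothiazole ring at the electron-poor, imine-like C2, and it put the barrier somewhat below that of a plain secondary amide. It added some back for the contacts that flattered the start, from the ring sulfur to O3 and from H7 to the adjacent dioxolane oxygen. The end, it reasoned, lost both contacts, pushed the flat benzothiazole against C1 and its dioxolane, and aligned the dipoles badly, leaving it clearly uphill. At the saddle it pictured N7 pyramidalising and C6-N7 stretching toward a single bond, with retained donation into the aryl ring holding the stretch back.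

In the first minimum C2 stands on the side of O3, and in the second minimum H7 does. Barriers count from the first minimum, in gas-phase electronic energy, except where stated. The step climbs over a barrier of 20.6 kcal/mol in electronic energy. The barrier comes from a single initial conformer. The same climb carries a free energy barrier of 19.4 kcal/mol at 298 K and one atmosphere (low modes after Grimme). The second minimum sits 7.3 kcal/mol above the first in electronic energy, and the free energy of the step at 298 K comes to 6.6 kcal/mol. That leaves 13.3 kcal/mol in electronic energy for the reverse step.

Start with the axis itself. In the first minimum C6-N7 is 1.37 Å, at the transition state 1.45 Å, in the second minimum 1.37 Å. In the first minimum C6-O3 is 1.21 Å, at the transition state 1.19 Å, in the second minimum 1.21 Å. In the first minimum C6-C1 is 1.53 Å, at the transition state 1.52 Å, in the second minimum 1.53 Å. Then the torsions around it. The torsion O3-C6-N7-H7 is about -175° in the first minimum, 71° in the transition state and about 15° in the second minimum, and the torsion O3-C6-N7-C2 goes from about 0° through -59° in the transition state to about 180°. At the saddle point both groups on N7 lean toward O3, one on each face of the carbonyl plane. The sum of the three bond angles at N7 is 360° in the first minimum, about 340° at the saddle point and 359° in the second minimum. Now watch H7 and the oxygen of the piperazine amide. At the transition state H7···O8 is 3.7 Å; it is 2.0 Å in the first minimum and 5.9 Å in the second minimum. The group joined through C1-C6 turns as well, and N7-C2 turns as well on the way. Just one of the two ways over the top was followed. In the first minimum the departure from flat about N7-C2 is about 5°, at the saddle point about 35°, in the second minimum about 55°. OrbMol v2 was fitted to ωB97M-V with def2-TZVPD.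

Time to score the forecast. On the barrier in electronic energy the forecaster said 16.0 kcal/mol, which is 4.6 kcal/mol too low. The forecast of 5.5 kcal/mol for the end minus the start in electronic energy ended up 1.8 kcal/mol too low. For the axis at the saddle point the guess, 1.45 Å, equals what was computed.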